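A: The forecaster's first thought went to the step as drawn, `C/[N:9]=[C:2](\c1cccnc1)[N:7]=[N+:4]=[N-:5]>>C[n:9]1[c:2](-c2cccnc2)[n:7][n:4][n:5]1`. The forecaster pictured the open chain closing on itself, with N9 reaching the far end of the azide at N5.

B: Before the reasoning, what can anyone read off the drawing?

A: N9 carries the methyl group and is doubly bonded to C2. C2 also carries the pyridine ring and N7. The atoms N7, N4 and N5 make up the azide chain. The N9-N5 bond forms and closes the ring. The product holds a five-membered ring of one carbon and four nitrogens. The step drawn here, read from left to right, is an azide-tetrazole ring closure.

B: What would have to happen on the way there?

A: The forecaster assumed that the azide had to come to the same side as the lone pair on N9. The forecaster reasoned that this lone pair would already point the right way, given a methyl group trans to the azide. The forecaster expected the remaining cost to lie in a rotation around C2-N7 and in bending the azide away from linear.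

B: Would the substituents count for anything in that estimate?

A: The forecaster thought the methyl group would help the attack of N9 slightly. The forecaster judged that the pyridyl ring should have a small net effect. The forecaster concluded that the rotation and the bending would make up the barrier.

B: And how would the forming bond look at the top?

A: The forecaster expected the N9-N5 distance there to lie well beyond the final ring bond and well inside the open chain.

B: What shape of transition state would follow from that?

A: The forecaster reasoned that a strongly downhill closure should bring the transition state forward along the path. The bending of the azide should still demand a good deal at that point. The forecaster concluded that the transition state would be central.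

B: Then to the calculation. On what terms are its energies given?

A: What follows is free energy (low modes after Grimme, 1 atm) at ωB97M-V/def2-TZVP on geometries from B3LYP-D3(BJ)/def2-SVP in the gas phase wherever nothing else is named, with each barrier counted from the reactant at its lowest located minimum.

B: What does the closure release overall?

A: For the step as a whole the calculation gives a -20.8 kcal/mol reaction energy in free energy (low modes after Grimme, 1 atm) between the separate, relaxed molecules of the two sides at ωB97M-V/def2-TZVP//B3LYP-D3(BJ)/def2-SVP in the gas phase.

B: And how high is the climb?

A: The barrier in free energy (low modes after Grimme, 1 atm) above the reactant at its lowest located minimum in the gas phase, always with the saddle point and the minima on both sides as optimised at B3LYP-D3(BJ)/def2-SVP, comes to 13.1 kcal/mol at B3LYP-D3(BJ)/def2-SVP, 11.6 kcal/mol at B3LYP-D3(BJ)/6-31G(d), 14.3 kcal/mol at ωB97X-D/6-311+G(d,p), 14.4 kcal/mol at ωB97X-D/def2-SVP and 13.9 kcal/mol at ωB97M-V/def2-TZVP. The blind forecast of 19.0 kcal/mol for the barrier in free energy (low modes after Grimme, 1 atm) above the reactant at its lowest located minimum at ωB97M-V/def2-TZVP//B3LYP-D3(BJ)/def2-SVP in the gas phase was 5.1 kcal/mol too high.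

B: What do continuum solvents do to that barrier?

A: Going from the gas phase to a conductor-like polarizable continuum model of acetonitrile at B3LYP-D3(BJ)/def2-SVP, in electronic energy, moves the barrier, counted from the reactant at its lowest located minimum, by 0.4 kcal/mol, which counts as about the same. With the second model of that solvent, going from the gas phase to the SMD (solvation model based on density) continuum model of acetonitrile at B3LYP-D3(BJ)/def2-SVP, in electronic energy, lowers the barrier, counted from the reactant at its lowest located minimum, by 1.1 kcal/mol.

B: And the other solvent?

A: Going from the gas phase to a conductor-like polarizable continuum model of toluene at B3LYP-D3(BJ)/def2-SVP, in electronic energy, moves the barrier, counted from the reactant at its lowest located minimum, by 0.2 kcal/mol, which counts as about the same. With its second model, going from the gas phase to the SMD (solvation model based on density) continuum model of toluene at B3LYP-D3(BJ)/def2-SVP, in electronic energy, moves the barrier, counted from the reactant at its lowest located minimum, by 0.9 kcal/mol, which counts as about the same.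

B: Now the geometry. What happens to the new bond?

A: The optimised structures have N9-N5 at 1.35 Å at the product end of the path and N9-N5 at 2.20 Å at the transition state. The forecast of 2.05 Å for N9-N5 was 0.15 Å too short, which counts as a hit.

B: What do the two atoms of that bond carry?

A: By bond order is meant the Wiberg bond order in the IAO basis, by charge the IAO charge, at B3LYP-D3(BJ)/def2-SVP. On the imine side the calculation has N9 with a charge of -0.32 e at the reactant end of the path and N9 with a charge of -0.25 e at the transition state. On the azide side it has N5 with a charge of -0.13 e at the reactant end of the path and N5 with a charge of -0.08 e at the transition state.

B: How far have the bonds come at the top?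

A: The computed structure shows a bond order of 0.32 for N9-N5 and a bond order of 1.08 for C2-N7. Beside them stand a bond order of 1.74 for N9-C2 and a bond order of 2.21 for N4-N5. N9-N5 has covered 23% of the way to its product bond order. Along the path the bonds change in one stage. As for the look of the saddle point, the blind forecast that the transition state would be central does not hold: the transition state is early.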